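Bonds to make and break in `COC(=O)[C:3]1=[CH:5][C@@H:4]2[C@@H](OC)[C@H](C)[C@H:9]1[O:2][C:6]2=O>>COC(=O)[C:3]1=[CH:9][C@@H](C)[C@H](OC)[CH:4]=[CH:5]1.O=[C:6]=[O:2]`: no atoms that start apart end up joined, and C4-C6 and C9-O2 break. The reactant carries a six-membered carbon ring. Going round it: C3, C5, C4, a carbon with a methoxy group, a carbon with a methyl group, then C9, which closes back onto C3. The ring's one double bond lies between C3 and C5. Across the ring runs a cyclic ester link: C9 is bonded to O2, O2 to C6, and C6 to C4, with a carbonyl oxygen on C6 as well. Groups on or beside the reacting atoms: a methyl ester group sits on C3, the methoxy-bearing carbon is bonded to C4, and the methyl-bearing carbon is bonded to C9. C4, C5 and C9 carry one hydrogen each. C6 leaves with O2 and its carbonyl oxygen as carbon dioxide, and O2-C6 rises to a double bond. The carbon ring stays behind as a diene: C4-C5 and C3-C9 each rise to a double bond, and C5-C3 drops to a single bond. C4 and C9 now bear a ring hydrogen and no bond to the departed carbon or oxygen. A card (a summary in numbers, counted over reactions of one class) of this reaction's class rests on 30 reactions that we have computed ourselves; each is, as drawn, a retro-Diels-Alder loss of carbon dioxide from the bicyclic adduct of a 2-pyrone and an alkene; all of them start from the adduct of 2-pyrone, methyl 2-pyrone-3-carboxylate or methyl 2-pyrone-5-carboxylate, and an alkene that bears two or three groups on its double bond. Electronic energies throughout, at ωB97M-V/def2-TZVP//B3LYP-D3(BJ)/def2-SVP in the gas phase; barriers are measured from the minimum at the reactant end of the path. Half of the card's barriers lie under 38.5 kcal/mol, half over it; the middle eight tenths reach from 37.2 kcal/mol to 40.1 kcal/mol. Estimating each member by the median of all the others gives a mean absolute error of 1.2 kcal/mol, and 93% of the members come out within two kcal/mol. The other members' median gives this reaction 38.5 kcal/mol. This reaction's barrier from the calculation itself is 38.2 kcal/mol. Held against the range that eight in ten of the card's barriers fill, this barrier lies inside it. Estimate and calculation lie 0.3 kcal/mol apart, the estimate too high; on the mean the card errs by 1.2 kcal/mol, so this miss is the smaller. At the saddle point, the card has C4-C6 between 1.77 Å and 1.85 Å in eight of ten reactions and estimates 1.81 Å; calculated: 1.83 Å; the card has C9-O2 between 2.11 Å and 2.23 Å in eight of ten reactions and estimates 2.17 Å; calculated: 2.14 Å.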